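`FC(F)(F)c1cccc([CH2:2][C:1]Cl)c1`

Student: Which bonds change when this carbene turns into a chloroalkene, and what sits at the atoms that react?

Tutor: The bond to make is H2-C1 and the bond to break is H2-C2, as the drawing of the step has them: `FC(F)(F)c1cccc([CH2:2][C:1]Cl)c1>>FC(F)(F)c1cccc(/[CH:2]=[CH:1]/Cl)c1`. As drawn, from left to right, this step is a 1,2-shift of hydrogen in a singlet carbene. The left side is a benzene ring with two substituents, meta to each other: a trifluoromethyl group and a chain of two carbons. C2 is the chain's carbon on the ring, a methylene carbon that holds H2 and one further hydrogen. C1 is the chain's end and the carbene carbon: it has two bonds, one to C2 and one to a chlorine atom, and it carries no hydrogen. Both molecules are drawn neutral, with no formal charge on any atom. The right side is the chloroalkene. H2 passes from C2 to its neighbour C1. In the product C2 bears the ring and one hydrogen, and C1 bears the chlorine and the former H2. C2-C1 rises to a double bond, and the ring on C2 and the chlorine on C1 are drawn on opposite sides of it.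

By reaction energy is meant the difference between the reactant and the product, each at its lowest located minimum; all energies are electronic energies in the gas phase; both levels are run on one set of geometries, from B3LYP-D3(BJ)/def2-SVP. From M06-2X/def2-TZVP to ωB97M-V/def2-TZVP this step's reaction energy goes from -63.1 kcal/mol to -59.9 kcal/mol; that is a shift of +3.2 kcal/mol. Among the 117 steps counted for this class, the shift has its median at +2.5 kcal/mol; +1.8 kcal/mol to +3.1 kcal/mol holds eight of ten; among those counted, this step lies over that span. On a further step of the class, add 2.5 kcal/mol to the value at M06-2X/def2-TZVP, and the result estimates that step's reaction energy at ωB97M-V/def2-TZVP, allowing 0.7 kcal/mol, that span's farthest reach from its median; that margin is on the change of level alone. This step by the rule: -63.1 kcal/mol plus 2.5 kcal/mol comes to -60.6 kcal/mol; at ωB97M-V/def2-TZVP the calculation gives -59.9 kcal/mol, 0.7 kcal/mol away, inside the margin; since the margin is the span's longer side, a step beyond the end nearer the median can still lie inside it.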